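Notes on the pair, structures to begin with. Both reactants carry the same ring: `CCC(=O)[C:9]1=[C:1](c2ccccc2)[O:3][C:8](=[O:2])[C:5]1=[O:10]` for the propanoyl member and `[O:2]=[C:8]1[O:3][C:1](c2ccccc2)=[C:9](C2OCCO2)[C:5]1=[O:10]` for the other member. Going round the ring: O3, C8 with its carbonyl oxygen O2, C5 with its carbonyl oxygen O10, C9, C1, and back to O3. C1 carries the phenyl group and a double bond to C9. The one thing that differs is the group on C9. Both reactions lose C8 and O2 as carbon monoxide: O3-C8 breaks and C8-C5 breaks. C8-O2 rises to a triple bond, and in the remaining chain, C5-C9 rises to a double bond, C9-C1 drops to a single bond and O3-C1 rises to a double bond. So the varied group stands on a reacting atom that keeps all its neighbours, and that atom is bonded to C5, one end of a breaking bond.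

The forecaster reasoned that electron density should shift toward C9 as the ring comes apart. It reasoned that a group on C9 able to accept density through conjugation should stabilise the transition state and the product more than the reactant. The propanoyl carbonyl was expected to be such an acceptor. The saturated group of the other member was expected to offer only a mild inductive pull and no such acceptance. The forecaster concluded that the propanoyl member would have the lower barrier, and it guessed a size for the gap.

The level is ωB97M-V/def2-TZVP//B3LYP-D3(BJ)/def2-SVP in the gas phase and the energies are given in electronic energy, unless something else is named; a barrier is counted from the reactant at its lowest located minimum. On the order of the two members, the blind forecast that the propanoyl member would have the lower barrier holds: the barrier in electronic energy above the reactant at its lowest located minimum at ωB97M-V/def2-TZVP//B3LYP-D3(BJ)/def2-SVP in the gas phase for the propanoyl member, 29.6 kcal/mol, is lower than that for the 1,3-dioxolan-2-yl member, 31.1 kcal/mol. The blind forecast of 2.0 kcal/mol for the gap by which the propanoyl member would lie below the other, both barriers taken in electronic energy above the reactant at its lowest located minimum at ωB97M-V/def2-TZVP//B3LYP-D3(BJ)/def2-SVP in the gas phase, came out 0.5 kcal/mol too large, which counts as a hit. In the calculation, the barrier in electronic energy above the reactant at its lowest located minimum at ωB97M-V/def2-TZVP//B3LYP-D3(BJ)/def2-SVP in the gas phase of the propanoyl member lies 1.5 kcal/mol below that of the 1,3-dioxolan-2-yl member.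

Next come the transition states. C8-C5 is the breaking bond that ends on C5, the neighbour of C9, and O3-C8 is its partner at C8. Bond orders are Wiberg bond orders in the IAO basis and charges are IAO charges, at B3LYP-D3(BJ)/def2-SVP. For these two bonds, at the transition state of the propanoyl member, O3-C8 is further along than C8-C5. Placing the step as a whole on its path, the transition state is late in both members. The two members are about the same in the mean share of their change in bond order that the two breaking bonds have made, the charge on C8, the charge on C5 and the synchronicity, all at the transition state. At the ring oxygen, the calculation has O3 with a charge of -0.39 e at the transition state of the propanoyl member, beside O3 with a charge of -0.41 e at the transition state of the 1,3-dioxolan-2-yl member.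

Now the far end of the step. The products are the ketene `CCC(=O)C(=C=O)C(=O)c1ccccc1` with `[C-]#[O+]` from the propanoyl member, and the ketene `O=C=C(C(=O)c1ccccc1)C1OCCO1` with `[C-]#[O+]` from the other member. The reaction energy in electronic energy between the separate, relaxed molecules of the two sides at ωB97M-V/def2-TZVP//B3LYP-D3(BJ)/def2-SVP in the gas phase for the 1,3-dioxolan-2-yl member, 15.3 kcal/mol, is higher than that for the propanoyl member, 11.0 kcal/mol.

Last comes one comparison of the two barriers: the barrier in electronic energy above the reactant at its lowest located minimum at B3LYP-D3(BJ)/def2-SVP in the gas phase for the propanoyl member, 33.6 kcal/mol, is higher than that for the 1,3-dioxolan-2-yl member, 32.4 kcal/mol.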